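Question: for the step `[CH:4]#[N+:8][NH-:6].COC(=O)c1ccc([C:2]#[C:7]C)cc1>>COC(=O)c1ccc(-[c:2]2[nH:6][n:8][cH:4][c:7]2C)cc1`, what barrier and what reaction energy does each level of theory give on one set of optimised structures?

Answer: Two bonds have to be made, C4-C7 and N6-C2, and none is drawn as breaking. In `[CH:4]#[N+:8][NH-:6]`, C4 is the terminal carbon, N8 the central nitrogen and N6 the terminal nitrogen that carries hydrogen. In `C[C:7]#[C:2]c1ccc(C(=O)OC)cc1`, C7 carries the methyl group and C2 carries the benzene ring with the ester group. C4-N8 and C7-C2 are drawn triple on the left and stand as bonds of the new ring on the right. The atoms C2, N6, N8, C4 and C7 make up the five-membered ring of the product. The step drawn here, read from left to right, is a 1,3-dipolar cycloaddition of a nitrile imine to an alkyne. At the saddle point the reacting atoms form a ring of five atoms. The saddle point and the minima on both sides were optimised at B3LYP-D3(BJ)/def2-SVP, and every other level here is a single point on those geometries.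

Two questions stay open. How high is the barrier at the geometry's own level, and how far does the number differ at each of the other levels?

The setting, unless another is named: electronic energy, B3LYP-D3(BJ)/def2-SVP, the gas phase, with a barrier measured from the separated molecules. On these structures the calculation gives a 7.7 kcal/mol barrier above the separated molecules, in electronic energy at B3LYP-D3(BJ)/def2-SVP in the gas phase. For the step as a whole it finds a reaction energy of -106.1 kcal/mol between the separate, relaxed molecules of the two sides, in electronic energy at B3LYP-D3(BJ)/def2-SVP in the gas phase.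

What does a single point at PBE0-D3(BJ)/def2-SVP give? The saddle point stands at a 7.2 kcal/mol barrier above the separated molecules, in electronic energy at PBE0-D3(BJ)/def2-SVP//B3LYP-D3(BJ)/def2-SVP in the gas phase. For the step as a whole the energies on those geometries yield a reaction energy of -116.8 kcal/mol between the separate, relaxed molecules of the two sides, in electronic energy at PBE0-D3(BJ)/def2-SVP//B3LYP-D3(BJ)/def2-SVP in the gas phase. In electronic energy in the gas phase, the change from B3LYP-D3(BJ)/def2-SVP to PBE0-D3(BJ)/def2-SVP//B3LYP-D3(BJ)/def2-SVP moves the barrier, counted from the separated molecules, by 0.5 kcal/mol: the two values count as about the same.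

The next level keeps that functional and changes the basis set. On those geometries, PBE0-D3(BJ)/def2-TZVP places the saddle point at a 9.0 kcal/mol barrier above the separated molecules, in electronic energy at PBE0-D3(BJ)/def2-TZVP//B3LYP-D3(BJ)/def2-SVP in the gas phase. The step as a whole comes out with a reaction energy of -110.1 kcal/mol between the separate, relaxed molecules of the two sides, in electronic energy at PBE0-D3(BJ)/def2-TZVP//B3LYP-D3(BJ)/def2-SVP in the gas phase. In electronic energy in the gas phase, the change from B3LYP-D3(BJ)/def2-SVP to PBE0-D3(BJ)/def2-TZVP//B3LYP-D3(BJ)/def2-SVP raises the barrier, counted from the separated molecules, by 1.3 kcal/mol.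

Now another functional, again with one basis set and then another. On those geometries, ωB97X-D/def2-SVP gives a 10.6 kcal/mol barrier above the separated molecules, in electronic energy at ωB97X-D/def2-SVP//B3LYP-D3(BJ)/def2-SVP in the gas phase. Its figure for the step as a whole is a reaction energy of -114.9 kcal/mol between the separate, relaxed molecules of the two sides, in electronic energy at ωB97X-D/def2-SVP//B3LYP-D3(BJ)/def2-SVP in the gas phase. In electronic energy in the gas phase, the change from B3LYP-D3(BJ)/def2-SVP to ωB97X-D/def2-SVP//B3LYP-D3(BJ)/def2-SVP raises the barrier, counted from the separated molecules, by 2.9 kcal/mol.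

On the same geometries, ωB97X-D/6-311+G(d,p) gives an 11.2 kcal/mol barrier above the separated molecules, in electronic energy at ωB97X-D/6-311+G(d,p)//B3LYP-D3(BJ)/def2-SVP in the gas phase. The step as a whole then carries a reaction energy of -108.8 kcal/mol between the separate, relaxed molecules of the two sides, in electronic energy at ωB97X-D/6-311+G(d,p)//B3LYP-D3(BJ)/def2-SVP in the gas phase. In electronic energy in the gas phase, the change from B3LYP-D3(BJ)/def2-SVP to ωB97X-D/6-311+G(d,p)//B3LYP-D3(BJ)/def2-SVP raises the barrier, counted from the separated molecules, by 3.5 kcal/mol.

One level remains, M06-2X/6-31G(d). On the same geometries it gives a 9.2 kcal/mol barrier above the separated molecules, in electronic energy at M06-2X/6-31G(d)//B3LYP-D3(BJ)/def2-SVP in the gas phase. For the step as a whole it has a reaction energy of -112.2 kcal/mol between the separate, relaxed molecules of the two sides, in electronic energy at M06-2X/6-31G(d)//B3LYP-D3(BJ)/def2-SVP in the gas phase. In electronic energy in the gas phase, the change from B3LYP-D3(BJ)/def2-SVP to M06-2X/6-31G(d)//B3LYP-D3(BJ)/def2-SVP raises the barrier, counted from the separated molecules, by 1.5 kcal/mol.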